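`COC(=O)O[C:2]1=[CH:6][CH:7]=[CH:1][C@:4]1(C)[C:9](=O)OC>>COC(=O)O[C@@:2]1([C:9](=O)OC)[CH:6]=[CH:7][CH:1]=[C:4]1C`

`CO[C:9](=O)[C@:4]1(C)[CH:1]=[CH:7][CH:6]=[C:2]1OC(C)C>>CO[C:9](=O)[C@:2]1(OC(C)C)[C:4](C)=[CH:1][CH:7]=[CH:6]1`

Taken from left to right as drawn, the one reaction is a [1,5]-sigmatropic shift of an acyl group around a cyclopentadiene ring and so is the other.

The single change between the two structures stands on C2: the methoxycarbonyloxy member carries a methoxycarbonyloxy group there and the isopropoxy member an isopropoxy group, each bound to C2 through an oxygen atom. On the left-hand side of each reaction stands a ring of five carbon atoms, in the order C2, C6, C7, C1, C4, in which C4 is the saturated atom and bears a methyl group and an ester group, attached through its carbonyl carbon C9. On the right-hand side stands an isomer with the same ring, in which C2 is the saturated atom and bears the ester group beside the varied group, while C4 bears the methyl group alone. In both members C9-C2 forms and C9-C4 breaks. C4-C1 rises to a double bond and C6-C7 rises to a double bond, while C2-C6 drops to a single bond and C7-C1 drops to a single bond. The varied group thus sits directly on an atom whose bonds change, on both sides of each reaction: C2 is one end of the new bond to C9 and the ring neighbour of C4, the atom that gives up C9.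

Either member's reaction energy is a difference between the reactant and the product, each at its lowest located minimum: right-hand side less left-hand side; the reaction energies compared are electronic ones, for the gas phase; the same structures, those optimised at B3LYP-D3(BJ)/def2-SVP, are used at both levels; lower means more negative or less positive, and a lower member is named only where the two differ by more than 1.0 kcal/mol.

At M06-2X/def2-TZVP the methoxycarbonyloxy member shows a reaction energy of 0.6 kcal/mol, the isopropoxy member one of 8.6 kcal/mol, so that the methoxycarbonyloxy member lies 8.0 kcal/mol lower.

At ωB97M-V/def2-TZVP the reaction energy of the methoxycarbonyloxy member is -0.1 kcal/mol and that of the isopropoxy member 8.3 kcal/mol, so that the methoxycarbonyloxy member lies 8.4 kcal/mol lower.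

Run the isopropoxy member's reaction forwards and the methoxycarbonyloxy member's backwards, on paper: the energy of that exchange is the isopropoxy member's reaction energy less the methoxycarbonyloxy member's.

Between M06-2X/def2-TZVP and ωB97M-V/def2-TZVP the shifts in reaction energy are -0.7 kcal/mol for the methoxycarbonyloxy member, -0.3 kcal/mol for the isopropoxy member; the difference reads +8.0 kcal/mol at M06-2X/def2-TZVP and +8.4 kcal/mol at ωB97M-V/def2-TZVP and so changes by 0.4 kcal/mol.

For 155 pairs from 129 reactions of the class, signs aside, the median is 0.2 kcal/mol for a reaction energy's shift and 0.1 kcal/mol for a difference's change, and 0.3 kcal/mol bounds the change in eight pairs out of ten; of 61 pairs with a lower member at M06-2X/def2-TZVP, that member is still the lower at ωB97M-V/def2-TZVP in 58, the other one in none, and the call is too close in 3; this pair was itself counted.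

For one more pair from the class, no correction is applied: the difference at M06-2X/def2-TZVP is taken over at ωB97M-V/def2-TZVP, and eight times out of ten that misses by 0.3 kcal/mol or less; in 58 of the 61 ranked pairs the lower member stays the same; one reaction energy alone shifts by 0.2 kcal/mol in the median, at least double the 0.1 kcal/mol of a difference; the accuracy of either level is not what these counts test.

In this pair the difference changes by 0.4 kcal/mol, outside the rule's 0.3 kcal/mol; the methoxycarbonyloxy member stays the lower member, at M06-2X/def2-TZVP and at ωB97M-V/def2-TZVP.

How often such an estimate holds was counted on some computed cases of the class; for further cases it may hold less often.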